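What could the forecaster see, and what could it not? It saw the structures, the bonds that change, the level and the medium. It saw no number of the calculation. Everything has to start from the drawing: `COc1ccc([C:4]#[C:7][CH2:8][O:5][C:6](C)=[CH2:9])cc1>>COc1ccc([C:4]([CH2:9][C:6](C)=[O:5])=[C:7]=[CH2:8])cc1`.

The step drawn here, read from left to right, is a propargyl Claisen-type [3,3]-sigmatropic rearrangement to an allene.

What does the drawing itself say? In the reactant a para-methoxyphenyl ring stands on C4, and C4 and C7 share the triple bond. C8 is a methylene between C7 and O5. O5 links to C6, which carries a methyl group and a double bond to the methylene end C9. In the product C9 is bonded to C4, O5 is a carbonyl oxygen on C6, and C4, C7 and C8 make up the allene. So C9-C4 forms and O5-C8 breaks. C6-O5 rises to a double bond, C8-C7 rises to a double bond, C9-C6 drops to a single bond and C7-C4 drops to a double bond.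

What would somebody holding only this drawing make of the step? The forecaster pictured a single barrier and a cyclic array of the atoms C4, C7, C8, O5, C6 and C9. It reasoned that the alkyne would have to bend toward an allene, and that this cost would push the barrier up. The forecaster argued that the methyl on C6 would make C9 electron-rich and help the forming bond. The methoxyphenyl group on C4 should spread the character building at C4 and C7. The strongly exergonic formation of the ketone should keep the climb in check.

The forecaster expected the breaking bond O5-C8 to be stretched at the saddle point. It reasoned that the aromatic group on C4 and the electron-rich C9 would let bonding begin at a distance, and that C9-C4 would still be long there. The forecaster concluded that the bond orders would stand near the middle of their change, and that the transition state would be central.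

Each of these claims needs its own test, and the energy comes first. How high is the climb? Here the level is ωB97M-V/def2-TZVP//B3LYP-D3(BJ)/def2-SVP in the gas phase, energies are told in free energy (low modes after Grimme, 1 M) and a barrier is measured from the reactant at its lowest located minimum, save where something else is named. The climb comes out as a barrier of 31.9 kcal/mol at ωB97M-V/def2-TZVP//B3LYP-D3(BJ)/def2-SVP in the gas phase, in free energy (low modes after Grimme, 1 M), above the reactant at its lowest located minimum. The blind forecast of 29.0 kcal/mol for the barrier in free energy (low modes after Grimme, 1 M) above the reactant at its lowest located minimum at ωB97M-V/def2-TZVP//B3LYP-D3(BJ)/def2-SVP in the gas phase lies 2.9 kcal/mol under the calculated value.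

What has the step paid out by its end? It closes with a -23.4 kcal/mol reaction energy at ωB97M-V/def2-TZVP//B3LYP-D3(BJ)/def2-SVP in the gas phase, in free energy (low modes after Grimme, 1 M), between the reactant and the product, each at its lowest located minimum.

Next, the geometry. Where does the new bond finish? The path ends with C9-C4 at 1.52 Å at the product end of the path. The saddle point shows C9-C4 at 2.25 Å at the transition state. The forecast of 2.25 Å for C9-C4 is exactly the calculated value and counts as a hit.

And the bond that breaks? The path opens with O5-C8 at 1.42 Å at the reactant end of the path. The optimised saddle point has O5-C8 at 1.85 Å at the transition state. The forecast of 1.95 Å for O5-C8 is 0.10 Å longer than the calculated value and counts as a hit.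

Does the path pause anywhere between its two ends? Along the path the bonds change in one stage.

Distances are one measure, and a sceptic wants a second beside them. The bond orders are of Wiberg's kind, in the IAO basis and the charges are IAO charges, at B3LYP-D3(BJ)/def2-SVP.

What do the two ends of the breaking bond carry? The oxygen has a charge of -0.34 e on O5 at the reactant end of the path, and the calculation then has a charge of -0.42 e on O5 at the transition state. The methylene carbon has a charge of -0.05 e on C8 at the reactant end of the path, and then a charge of -0.13 e on C8 at the transition state.

What of the bonds that only shift their order? On the enol side stand a bond order of 1.34 for C6-O5 and a bond order of 1.48 for C9-C6. On the alkyne side stand a bond order of 1.40 for C8-C7 and a bond order of 2.32 for C7-C4.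

The two bonds that are made and broken remain. The saddle point carries a bond order of 0.31 for C9-C4 and a bond order of 0.48 for O5-C8. How far has each come on its way? C9-C4 stands at 32% of its change in bond order. O5-C8 stands at 49% of its change in bond order. The two forming and breaking bonds have made 41% of their change in bond order on average. The pair also shows a synchronicity of 0.78 at the transition state.

Now the place of the saddle point on the path. The blind forecast that the transition state would be central holds: this is a central transition state.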